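`c1cncc([CH2:6]/[CH:7]=[CH:4]\[CH:1]=[CH2:9])c1`

The bond to be made is H6-C9 and the bond to be broken is H6-C6, in the reaction `c1cncc([CH2:6]/[CH:7]=[CH:4]\[CH:1]=[CH2:9])c1>>c1cncc(/[CH:6]=[CH:7]/[CH:4]=[CH:1]\[CH3:9])c1`. The step drawn here, read from left to right, is a [1,5]-sigmatropic hydrogen shift.

What is the reactant? It is `[CH2:9]=[CH:1]/[CH:4]=[CH:7]\[CH2:6]c1cccnc1`, a pyridine ring with an open chain of five carbons on one ring carbon. That ring carbon is separated from the ring nitrogen by one other ring carbon. Along the chain the labels run C6, C7, C4, C1, C9, with C6 joined to the ring.

Where do the double bonds stand? The chain has two, C7-C4 and C1-C9, linked through the single bond C4-C1, which makes a conjugated diene. Across C7-C4 the atoms C6 and C1 stand cis as drawn.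

What sits at the reacting atoms? C6 is a methylene carbon: it bears the pyridine ring, H6, a second hydrogen and C7. C7, C4 and C1 each bear one hydrogen. C9 is the methylene end of the chain, with two hydrogens and C1 as its neighbours. The ring is the one substituent on the chain.

What happens along the chain? H6 leaves C6 for C9, and the five carbons keep their order. C6-C7 rises to a double bond and C4-C1 rises to a double bond. C7-C4 drops to a single bond and C1-C9 drops to a single bond.

What is new in the product? It is `[CH3:9]/[CH:1]=[CH:4]\[CH:7]=[CH:6]\c1cccnc1`: C9 is now a methyl carbon with the former H6 as its third hydrogen, and C6 bears the ring and one hydrogen. The new diene stands directly on the pyridine ring, trans across C6-C7 and cis across C4-C1 as drawn.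

Both barriers are electronic energies in the gas phase, counted from the reactant at its lowest located minimum, on geometries from B3LYP-D3(BJ)/def2-SVP. Between B3LYP-D3(BJ)/def2-SVP and B3LYP-D3(BJ)/def2-TZVP this step's barrier moves by +1.6 kcal/mol: from 31.2 kcal/mol to 32.8 kcal/mol. Its class, 502 steps computed alike, has a median of +1.4 kcal/mol for that change, with eight of ten from +0.7 kcal/mol to +1.9 kcal/mol: this step lies inside that span. In eight of ten or more of these steps the class's median, added to the barrier at B3LYP-D3(BJ)/def2-SVP, gave the barrier at B3LYP-D3(BJ)/def2-TZVP to within 0.7 kcal/mol: on a next step of the class computed alike allow for that much. On this step itself 31.2 kcal/mol with the median added gives 32.6 kcal/mol, 0.2 kcal/mol from the 32.8 kcal/mol at B3LYP-D3(BJ)/def2-TZVP: within that allowance.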